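Bonds to make and break in `COC(=O)c1ccc([C:9]2=[CH:5][C@@H:7]([SiH3:4])[CH:8]=[CH:2]2)cc1>>COC(=O)c1ccc([C:9]2=[CH:2][C@H:8]([SiH3:4])[CH:7]=[CH:5]2)cc1`: Si4-C8 forms and Si4-C7 breaks. As drawn, from left to right, this step is a [1,5]-sigmatropic shift of a silyl group around a cyclopentadiene ring. Around the ring, C7-C5 rises to a double bond and C2-C9 rises to a double bond, while C8-C2 drops to a single bond and C9-C5 drops to a single bond. The benzene ring bearing the ester group stays on C9, and the five-membered carbon ring stays closed. In the plain structures, the two sides differ only in the stereo mark at the carbon carrying the silyl group.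

Open questions for me: how high is the climb for the silyl group to pass from C7 to C8, and how much does that number differ from level to level when the structures are held? What reaction energy does each level give for the two sides? The saddle point and the minima on both sides were optimised at B3LYP-D3(BJ)/def2-SVP, and every other level here is a single point on those geometries.

Convention for these notes: barriers are counted from the reactant at its lowest located minimum; unless something else is named they are given in electronic energy, in the gas phase, at B3LYP-D3(BJ)/def2-SVP. For the passage from C7 to C8, the calculation gives a 14.3 kcal/mol barrier in electronic energy above the reactant at its lowest located minimum at B3LYP-D3(BJ)/def2-SVP in the gas phase. Alongside it stands a reaction energy in electronic energy between the separate, relaxed molecules of the two sides at B3LYP-D3(BJ)/def2-SVP in the gas phase that comes to 0.0 kcal/mol.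

Next on my list, the step has a 14.7 kcal/mol barrier in electronic energy above the reactant at its lowest located minimum at B3LYP/6-31G(d)//B3LYP-D3(BJ)/def2-SVP in the gas phase, beside a reaction energy in electronic energy between the separate, relaxed molecules of the two sides at B3LYP/6-31G(d)//B3LYP-D3(BJ)/def2-SVP in the gas phase that comes to 0.0 kcal/mol. In electronic energy in the gas phase, the change from B3LYP-D3(BJ)/def2-SVP to B3LYP/6-31G(d)//B3LYP-D3(BJ)/def2-SVP moves the barrier, counted from the reactant at its lowest located minimum, by 0.4 kcal/mol, which counts as about the same.

Staying with that basis set, the next single point yields a 12.2 kcal/mol barrier in electronic energy above the reactant at its lowest located minimum at M06-2X/6-31G(d)//B3LYP-D3(BJ)/def2-SVP in the gas phase, with a reaction energy in electronic energy between the separate, relaxed molecules of the two sides at M06-2X/6-31G(d)//B3LYP-D3(BJ)/def2-SVP in the gas phase that comes to 0.0 kcal/mol. In electronic energy in the gas phase, the change from B3LYP-D3(BJ)/def2-SVP to M06-2X/6-31G(d)//B3LYP-D3(BJ)/def2-SVP lowers the barrier, counted from the reactant at its lowest located minimum, by 2.1 kcal/mol.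

Then come two levels that share a name and differ in basis set: the first has an 11.8 kcal/mol barrier in electronic energy above the reactant at its lowest located minimum at PBE0-D3(BJ)/def2-SVP//B3LYP-D3(BJ)/def2-SVP in the gas phase, next to a reaction energy in electronic energy between the separate, relaxed molecules of the two sides at PBE0-D3(BJ)/def2-SVP//B3LYP-D3(BJ)/def2-SVP in the gas phase that comes to 0.0 kcal/mol. In electronic energy in the gas phase, the change from B3LYP-D3(BJ)/def2-SVP to PBE0-D3(BJ)/def2-SVP//B3LYP-D3(BJ)/def2-SVP lowers the barrier, counted from the reactant at its lowest located minimum, by 2.5 kcal/mol. The second of the pair yields an 11.3 kcal/mol barrier in electronic energy above the reactant at its lowest located minimum at PBE0-D3(BJ)/def2-TZVP//B3LYP-D3(BJ)/def2-SVP in the gas phase, with a reaction energy in electronic energy between the separate, relaxed molecules of the two sides at PBE0-D3(BJ)/def2-TZVP//B3LYP-D3(BJ)/def2-SVP in the gas phase that comes to 0.0 kcal/mol. In electronic energy in the gas phase, the change from B3LYP-D3(BJ)/def2-SVP to PBE0-D3(BJ)/def2-TZVP//B3LYP-D3(BJ)/def2-SVP lowers the barrier, counted from the reactant at its lowest located minimum, by 3.0 kcal/mol.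

Last on my list, the same saddle point and minima give a 14.5 kcal/mol barrier in electronic energy above the reactant at its lowest located minimum at ωB97X-D/6-311+G(d,p)//B3LYP-D3(BJ)/def2-SVP in the gas phase, beside a reaction energy in electronic energy between the separate, relaxed molecules of the two sides at ωB97X-D/6-311+G(d,p)//B3LYP-D3(BJ)/def2-SVP in the gas phase that comes to 0.0 kcal/mol. In electronic energy in the gas phase, the change from B3LYP-D3(BJ)/def2-SVP to ωB97X-D/6-311+G(d,p)//B3LYP-D3(BJ)/def2-SVP moves the barrier, counted from the reactant at its lowest located minimum, by 0.2 kcal/mol, which counts as about the same.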